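The task: trace the step `COC(=O)c1ccc([C:2](=[CH2:9])[CH2:1][Se@:8](C)=[O:6])cc1>>COC(=O)c1ccc([C:2]([CH2:9][O:6][Se:8]C)=[CH2:1])cc1` from the reactant end of its path to the product end, and state where its transition state lies and how high its barrier is.

At the transition state the reacting atoms form a ring of five: C1, C2, C9, O6 and Se8. In the reactant four links of that ring are in place: C9 is double-bonded to C2, C2 is bonded to C1, C1 is bonded to Se8, and Se8 is double-bonded to O6. The fifth link, between C9 and O6, is absent. Se8 also carries a methyl group, and C2 carries a benzene ring that bears a methyl ester group para to C2. The product holds the same atoms joined differently: C9 is bonded to O6, O6 is bonded to Se8, and the double bond of the carbon chain stands between C2 and C1. The methyl group stays on Se8 and the benzene ring stays on C2.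

So C9-O6 forms and C1-Se8 breaks. C2-C1 rises to a double bond, C9-C2 drops to a single bond, and Se8-O6 drops to a single bond. As drawn, from left to right, this step is a [2,3]-sigmatropic rearrangement of an allylic sulfoxide or selenoxide (the Mislow-Evans type).

Three things stay open until the path is followed: where the transition state lies, how high the barrier stands, and how far the changing bonds have come there.

Barriers are counted from the minimum at the reactant end of the path; unless something else is named they are given in electronic energy, in the gas phase, at B3LYP-D3(BJ)/def2-SVP. By bond order is meant the Wiberg bond order in the IAO basis.

The atoms to watch are C9 and O6 on the forming side, C1 and Se8 on the breaking side: the point at 1% of the stretch of the path in which the bonds change has an electronic energy at B3LYP-D3(BJ)/def2-SVP in the gas phase of 2.4 kcal/mol above the minimum at the reactant end of the path, with 2.78 Å for C9-O6 (bond order 0.06), 2.09 Å for C1-Se8 (0.74).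

Where does the transition state lie? The transition state is reached at 47% of the stretch of the path in which the bonds change.

How high is the barrier there? The calculation gives an 8.6 kcal/mol barrier at B3LYP-D3(BJ)/def2-SVP in the gas phase, in electronic energy, above the minimum at the reactant end of the path. Beside it stands a 16.2 kcal/mol barrier at ωB97M-V/def2-TZVP//B3LYP-D3(BJ)/def2-SVP in the gas phase, in electronic energy, above the minimum at the reactant end of the path.

How far have the forming and the breaking bond come at that point? At the transition state the two forming and breaking bonds stand, on average, at 39% of their change in bond order; under 40% counts as early and over 60% as late, so it is early; the per cent of the stretch measures something else, the place on the way. Along the path the bonds change in one stage.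

The same two bonds, C9-O6 and C1-Se8, are the ones to read at the next point: the point at 76% of the stretch of the path in which the bonds change has an electronic energy at B3LYP-D3(BJ)/def2-SVP in the gas phase of 1.8 kcal/mol below the minimum at the reactant end of the path, with 1.59 Å for C9-O6 (bond order 0.81), 2.67 Å for C1-Se8 (0.16).

The path goes on beyond the point at 76% of that stretch: the energy there is still 17.4 kcal/mol above the minimum at the product end of the path. The step comes out with a -19.2 kcal/mol reaction energy at B3LYP-D3(BJ)/def2-SVP in the gas phase, in electronic energy, between the minima at the two ends of the path.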